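The step as drawn is `C[C@@H:4]1[CH:6]=[C:5](OC(F)(F)F)[CH2:1][C:2](=O)[O:3]1>>C/[CH:4]=[CH:6]/[C:5](OC(F)(F)F)=[CH2:1].O=[C:2]=[O:3]`. As drawn, from left to right, this step is a retro-hetero-Diels-Alder loss of carbon dioxide from a 3,6-dihydro-2-pyranone to a diene.

C4 is the ring carbon that carries the methyl group and one hydrogen; it is a stereocentre as drawn, and it is joined to the ring oxygen O3 and to the alkene carbon C6. C6 carries one hydrogen and is doubly bonded to C5. C5 carries the trifluoromethoxy group, attached through its oxygen, and stands next to the methylene carbon C1. C1 is joined to C2, the carbonyl carbon of the ester linkage. C2 bears the carbonyl oxygen outside the ring and is singly bonded to O3. The atoms C1, C2, O3, C4, C6 and C5 make up the six-membered ring of the reactant. The trifluoromethoxy group stands on the alkene carbon bonded to C1, whereas the methyl group stands on the allylic carbon that carries the ring oxygen.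

Two bonds of the ring break: C1-C2 and C4-O3. Three bonds rise to double bonds: C1-C5, C6-C4 and O3-C2. C5-C6 drops to a single bond. The atoms C2 and O3, with the carbonyl oxygen, make up carbon dioxide, which has two carbon-oxygen double bonds. The other product is an open-chain diene with C1 as a terminal methylene and the trifluoromethoxy group on C5. C4, a stereocentre in the reactant, is an alkene carbon in the diene, bearing the methyl group and one hydrogen, and the C6-C4 double bond is drawn trans.

Geometries from B3LYP-D3(BJ)/def2-SVP; on them electronic energies in the gas phase, barriers from the reactant at its lowest located minimum. -1.5 kcal/mol: by so much this step's barrier moves from M06-2X/def2-TZVP, 39.6 kcal/mol, to ωB97M-V/def2-TZVP, 38.1 kcal/mol. Eight of ten of the 476 steps of its class computed alike show a move between -1.8 kcal/mol and -0.9 kcal/mol, with a median of -1.4 kcal/mol: this step lies inside that span. For a next step of this class computed alike: add the class's median to the barrier at M06-2X/def2-TZVP and allow for 0.5 kcal/mol: so near the sum came to the barrier at ωB97M-V/def2-TZVP in eight of ten or more of these steps. For this step too the sum came within the allowance: 38.2 kcal/mol, 0.1 kcal/mol from its barrier at ωB97M-V/def2-TZVP.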